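Which bonds are made and which are broken in `C[C:3](=[CH2:1])[C:5](C)=[CH2:8].C1CC1[C:7](C1CC1)=[S:2]>>C[C:3]1=[C:5](C)[CH2:8][S:2][C:7](C2CC2)(C2CC2)[CH2:1]1`, and what does each molecule become? The step drawn here, read from left to right, is a hetero-Diels-Alder reaction of a diene with a thiocarbonyl compound.

Two bonds have to be made: C1-C7 forms between a methylene end of the diene and the thiocarbonyl carbon, and C8-S2 forms between the other methylene end and the sulfur. No pair of atoms bonded on the reactant side stands apart on the product side. C1-C3 drops to a single bond, C5-C8 drops to a single bond, and C7-S2 drops to a single bond. C3-C5, drawn single in the diene, rises to a double bond. The diene `[CH2:1]=[C:3](C)[C:5](=[CH2:8])C` is an open chain of four carbons, C1, C3, C5 and C8, with a double bond at each end of the chain. The thiocarbonyl compound `[S:2]=[C:7](C1CC1)C1CC1` has its carbon-sulfur double bond between C7 and S2. The product `C[C:5]1=[C:3](C)[CH2:1][C:7](C2CC2)(C2CC2)[S:2][CH2:8]1` is one molecule with a six-membered ring of five carbons and one sulfur. C1 and C8 are unsubstituted methylene ends, and C3 and C5 each bear a methyl group. C7 bears two cyclopropyl rings, and S2 bears no substituent.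

The geometries, the harmonic frequencies and the energies all come from one level, B3LYP-D3(BJ)/def2-SVP in the gas phase; the class is one in which two molecules become one; each reaction energy is the difference between the separate, relaxed molecules of the two sides: what the product side has, less what the reactant side has. For this step the calculation gives a reaction energy of -29.2 kcal/mol in electronic energy and of -25.8 kcal/mol with zero-point energy: its correction is +3.4 kcal/mol. Every vibration keeps some energy even at absolute zero, its zero-point energy, and the correction is the change of that energy; two molecules end as one, so free motion has turned into further vibrations, and the product side holds more zero-point energy. Over all 30,156 computed steps in which two molecules become one, whatever their class, none larger than 28 non-hydrogen atoms, the median correction is +4.5 kcal/mol, four in five from +3.4 kcal/mol to +5.6 kcal/mol; where no class is known, the rule by the count of molecules serves: add 4.5 kcal/mol to the electronic reaction energy and keep a margin of 1.1 kcal/mol. That count is mostly of cycloadditions, though, and a whole class of any kind can lie outside its margin. For the 160 steps counted in this class alone the correction has a median of +3.9 kcal/mol and spans +3.1 kcal/mol to +4.7 kcal/mol in four cases of five; this step's own correction lies inside that range. The class's rule gives a further step's reaction energy with zero-point energy as its electronic reaction energy plus 3.9 kcal/mol, and its margin is 0.8 kcal/mol, that range's farthest reach from its median, which covers at least four in five of the counted steps; a margin here is on the correction alone, not on the reaction energy's own accuracy. The rule by the count of molecules, worked on this step, gives -24.7 kcal/mol where the calculation has -25.8 kcal/mol: 1.1 kcal/mol apart, inside that rule's margin of 1.1 kcal/mol. Worked with the class's median, -29.2 kcal/mol plus 3.9 kcal/mol comes to -25.3 kcal/mol, which lies 0.5 kcal/mol from the computed -25.8 kcal/mol, inside the class's margin of 0.8 kcal/mol; here the class's rule comes nearer.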